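Start with the groups on the reacting atoms, as drawn: `CC(=O)c1ccc([C:1]#[N+:8][S-:7])cc1.C[C:2]#[C:9]Br>>CC(=O)c1ccc(-[c:1]2[n:8][s:7][c:9](Br)[c:2]2C)cc1`.

As drawn, from left to right, this step is a 1,3-dipolar cycloaddition of a nitrile sulfide to an alkyne.

The nitrile sulfide is a three-atom chain, C1, N8 and S7, with a triple bond between C1 and N8 and a single bond from N8 to S7. N8 carries a formal plus charge and S7 a formal minus charge, and S7 has no other neighbour. C1 carries a benzene ring, and an acetyl group sits at the para position of that ring. The partner is a bromoalkyne: C2 and C9 share a triple bond, C2 carries a methyl group and C9 carries a bromine atom. Neither alkyne carbon has a hydrogen.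

The product is one molecule, an isothiazole: a five-membered ring of one sulfur, one nitrogen and three carbons. Two new bonds make that ring. C1-C2 forms between the nitrile carbon and the methyl-bearing alkyne carbon, and S7-C9 forms between the sulfur and the bromine-bearing carbon. No bond breaks as drawn. C1-N8 is a triple bond on the left and a ring bond on the right, and C2-C9 is likewise a triple bond on the left and a ring bond on the right. The formal charges on N8 and S7 have no counterpart in the product, which is drawn neutral.

Both levels are run on one set of geometries, from B3LYP-D3(BJ)/def2-SVP; all energies are electronic energies in the gas phase; reaction energies are differences between the separate, relaxed molecules of the two sides.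

This step's reaction energy is -80.1 kcal/mol at B3LYP-D3(BJ)/def2-SVP and -78.3 kcal/mol at B3LYP-D3(BJ)/def2-TZVP: the reaction energy shifts by +1.8 kcal/mol.

In this class, with 396 steps counted, the median shift is +3.0 kcal/mol and eight of ten fall between +1.8 kcal/mol and +4.3 kcal/mol; among those counted, this step lies at the lower end of that span.

As to a further step of the class, the class's rule gives that step's reaction energy at B3LYP-D3(BJ)/def2-TZVP as the one at B3LYP-D3(BJ)/def2-SVP plus 3.0 kcal/mol, with a margin of 1.3 kcal/mol (how far that span reaches from its median); it is the shift's spread that the margin measures: how near either level comes to the true value is another matter.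

Worked on this step, -80.1 kcal/mol plus 3.0 kcal/mol makes -77.1 kcal/mol, where B3LYP-D3(BJ)/def2-TZVP gives -78.3 kcal/mol, a gap of 1.2 kcal/mol, inside the margin. With the geometries unchanged, a better level, ωB97M-V/def2-TZVP, gives this step a reaction energy of -88.2 kcal/mol.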